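`CC[S:8][O:9][CH2:2][C:4]#[C:6]C1OCCO1`

A: Take the ring of five atoms in which the bonds change, S8, O9, C2, C4 and C6, and look at the step as drawn: `CC[S:8][O:9][CH2:2][C:4]#[C:6]C1OCCO1>>CC[S@@:8](=[O:9])[C:6](C1OCCO1)=[C:4]=[CH2:2]`.

B: What does the drawing ask of those atoms?

A: On the left, S8 carries an ethyl group and is bonded to O9, and O9 is bonded to the methylene carbon C2. C2 is bonded to C4, one end of a triple bond. The other end, C6, carries the carbon between the two oxygens of the acetal ring. C6-S8 forms and C2-O9 breaks. C4-C2 rises to a double bond, and so does O9-S8. C6-C4, triple on the left, is drawn double on the right.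

B: What kind of step is that?

A: The step drawn here, read from left to right, is a [2,3]-sigmatropic rearrangement of a propargylic sulfenate to an allenyl sulfoxide.

B: Three questions, then. How high is the saddle point? From which starting point is that height counted? And how far does the number move from one level of theory to another?

A: Begin with the height, and with the terms of the count: energies are given in electronic energy at ωB97M-V/def2-TZVP//B3LYP-D3(BJ)/def2-SVP in the gas phase and a barrier is counted from the reactant at its lowest located minimum, unless something else is named. For this saddle point the calculation finds a 14.5 kcal/mol barrier in electronic energy above the reactant at its lowest located minimum at ωB97M-V/def2-TZVP//B3LYP-D3(BJ)/def2-SVP in the gas phase.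

B: The path itself also begins in a minimum. What does a count from that point give?

A: Counted that way, the saddle point has a 14.5 kcal/mol barrier in electronic energy above the minimum at the reactant end of the path at ωB97M-V/def2-TZVP//B3LYP-D3(BJ)/def2-SVP in the gas phase.

B: Now keep the geometries and change the level. What comes out?

A: On the geometries optimised at B3LYP-D3(BJ)/def2-SVP, the saddle point's and those of the minima on both sides, the barrier in electronic energy above the reactant at its lowest located minimum in the gas phase comes to 17.8 kcal/mol at B3LYP-D3(BJ)/def2-SVP, 11.7 kcal/mol at B3LYP-D3(BJ)/def2-TZVP, 21.4 kcal/mol at M06-2X/6-31G(d), 16.1 kcal/mol at PBE0-D3(BJ)/def2-SVP and 14.5 kcal/mol at ωB97M-V/def2-TZVP.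

B: Take the level of the geometries as the reference. How far does each of the others move the barrier?

A: Taking them one at a time, going from B3LYP-D3(BJ)/def2-SVP to B3LYP-D3(BJ)/def2-TZVP//B3LYP-D3(BJ)/def2-SVP, in electronic energy in the gas phase, lowers the barrier, counted from the reactant at its lowest located minimum, by 6.1 kcal/mol. In the second comparison, going from B3LYP-D3(BJ)/def2-SVP to M06-2X/6-31G(d)//B3LYP-D3(BJ)/def2-SVP, in electronic energy in the gas phase, raises the barrier, counted from the reactant at its lowest located minimum, by 3.6 kcal/mol. In the third, going from B3LYP-D3(BJ)/def2-SVP to PBE0-D3(BJ)/def2-SVP//B3LYP-D3(BJ)/def2-SVP, in electronic energy in the gas phase, lowers the barrier, counted from the reactant at its lowest located minimum, by 1.7 kcal/mol.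

B: Where does the step lead, with C6-S8 formed and C2-O9 broken?

A: The step has a -7.0 kcal/mol reaction energy in electronic energy between the minima at the two ends of the path at ωB97M-V/def2-TZVP//B3LYP-D3(BJ)/def2-SVP in the gas phase. The same step has a 1.8 kcal/mol reaction energy in electronic energy between the minima at the two ends of the path at B3LYP-D3(BJ)/def2-SVP in the gas phase.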